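Start from the drawing, the one thing here that can be checked by eye: `C[C@@H]1[C@@H](S(C)(=O)=O)[C@H:4]2[CH:8]=[CH:1][C@@H:9]1[C:7](=O)[O:6]2>>O=[C:7]=[O:6].C[C@@H]1[C@@H](S(C)(=O)=O)[CH:4]=[CH:8][CH:1]=[CH:9]1`. C4 carries the ring oxygen O6 and stands next to the carbon that bears the methanesulfonyl group. C9 carries the carbonyl carbon C7 and stands next to the carbon that bears the methyl group. C8 and C1 share the one carbon-carbon double bond of the reactant. As drawn, from left to right, this step is a retro-Diels-Alder loss of carbon dioxide from the bicyclic adduct of a 2-pyrone and an alkene. Two bonds break, C9-C7 and C4-O6, and the unit made of C7 and O6 leaves as carbon dioxide. As drawn, C9-C1 rises to a double bond, C8-C4 rises to a double bond, O6-C7 rises to a double bond, and C1-C8 drops to a single bond.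

What should one expect from these structures? The forecaster reasoned that this loss of the bridge would run through a single transition state with no intermediate. It argued that C4-O6 would be the weaker bond and that C9-C7 would cost more to stretch. The forecaster concluded that C4-O6 would change before C9-C7. It judged that the transition state should sit near the middle of the path. For the barrier the forecaster expected a value typical of bicyclic lactones of this type.

Energies are given in electronic energy at B3LYP-D3(BJ)/def2-SVP in the gas phase and a barrier is counted from the minimum at the reactant end of the path, unless something else is named. Throughout, bond orders are Wiberg bond orders in the IAO basis. Is this one climb, or are there two with an intermediate between them? The blind forecast that the path would run in one stage holds: the path runs in one stage.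

Where does the transition state lie? The transition state lies at 51% of the stretch of the path in which the bonds change. For C9-C7 and C4-O6, the point at 51% of the stretch of the path in which the bonds change has an electronic energy at B3LYP-D3(BJ)/def2-SVP in the gas phase of 31.1 kcal/mol above the minimum at the reactant end of the path, with 1.76 Å for C9-C7 (bond order 0.62), 2.19 Å for C4-O6 (0.27). How far have these two bonds changed by then? The blind forecast that the transition state would be central holds: at the transition state the two breaking bonds stand, on average, at 53% of their change in bond order; under 40% counts as early and over 60% as late, so it is central; the per cent of the stretch measures something else, the place on the way.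

Do C9-C7 and C4-O6 change together or one after the other? The blind forecast that C4-O6 would change before C9-C7 along the path holds: along the path C9-C7 lags behind C4-O6. By what point has each made half of its change? C4-O6 has made half of its change by 38% of the stretch of the path in which the bonds change, and C9-C7 has made half of its change by 60% of that stretch.

How high is the climb? The climb comes out as a 38.8 kcal/mol barrier at ωB97M-V/def2-TZVP//B3LYP-D3(BJ)/def2-SVP in the gas phase, in electronic energy, above the minimum at the reactant end of the path. Beside it stands a 31.1 kcal/mol barrier at B3LYP-D3(BJ)/def2-SVP in the gas phase, in electronic energy, above the minimum at the reactant end of the path. The blind forecast of 31.0 kcal/mol for the barrier in electronic energy above the minimum at the reactant end of the path at B3LYP-D3(BJ)/def2-SVP in the gas phase was 0.1 kcal/mol too low, which counts as a hit.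

Look again at C9-C7 and C4-O6: the point at 99% of the stretch of the path in which the bonds change has an electronic energy at B3LYP-D3(BJ)/def2-SVP in the gas phase of 10.0 kcal/mol above the minimum at the reactant end of the path, with 2.38 Å for C9-C7 (bond order 0.08), 2.50 Å for C4-O6 (0.02). From the point at 99% of that stretch the energy has 18.3 kcal/mol yet to fall to the minimum at the product end of the path. The calculation gives a reaction energy of -8.3 kcal/mol at B3LYP-D3(BJ)/def2-SVP in the gas phase, in electronic energy, between the minima at the two ends of the path.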